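A: Here is the problem. Take `[H]/N=[C:8](/N)[N:3](N)[N:2]=[C:1]=C>>[H]/N=[C:8](/N)[C:1](=C)/[N:2]=[N:3]/N`. How high is the barrier, and how long are C8-N3 and C8-C1 at the transition state? On the convention of the answer: unless something else is named, an energy here is an electronic energy at B3LYP-D3/TZVP in the gas phase, and a barrier is counted from the reactant as the data set optimised it on its own. The RGD1 data set reports no path followed from this saddle point at a DFT level; it assigned the saddle point to this reaction with a trained classifier; the energies, at B3LYP-D3/TZVP, are the set's own, and the bond orders and charges are ours, at B3LYP-D3(BJ)/def2-SVP on the set's geometries. The data set lists this step in the opposite direction: the side told here as the reactant is the one that it lists as the product, and the barrier told here is counted from the data set's own energies of the saddle point and of that side.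

B: Read me the structures before anything else. What is bonded to what in the reactant?

A: In the reactant, C8 is the carbon of the amidine group: it bears an imine nitrogen, an amino group and N3. N3 carries an amino group of its own and is bonded to N2. N2 is double-bonded to C1, and C1 is double-bonded to a terminal methylene carbon, so C1 sits in the middle of a cumulated unit.

B: And in the product?

A: The amidine carbon C8 is bonded to C1. C1 keeps its double bond to the methylene carbon and holds N2 by a single bond. N2 and N3 are drawn with a double bond, and N3 keeps its amino group.

B: So which bonds change?

A: C8-N3 breaks. C8-C1 forms. C1-N2 drops to a single bond. N2-N3 rises to a double bond. The whole amidine group changes its place of attachment, from N3 to C1, with N2 between them.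

B: Then what kind of transition state is this? Which atoms have to be close to one another?

A: C8 has to be in contact with N3 and C1 in the same structure, and those two are joined through N2. The reacting atoms C8, N3, N2 and C1 form a ring of four atoms. The open question is how C8 is held between its two partners.

B: What distances does C8 keep to them?

A: The calculation gives 1.89 Å for C8-N3 and 2.09 Å for C8-C1 at the transition state.

B: Distances alone say nothing of bonding. What do you use for that?

A: For this, bond orders are Wiberg bond orders in the IAO basis and charges are IAO charges, at B3LYP-D3(BJ)/def2-SVP on the data set's geometries. The saddle point shows a bond order of 0.47 for C8-N3 at the transition state and a bond order of 0.37 for C8-C1.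

B: And the two bonds of the ring that are kept, what of them?

A: The calculation finds a bond order of 1.56 for C1-N2 and a bond order of 1.28 for N2-N3.

B: Where does that place the saddle point between the two sides?

A: On the average share: the two forming and breaking bonds have made 45% of their change in bond order on average. By that measure, the saddle point is central.

B: Now the main question. How high is the climb?

A: The calculation gives a 58.1 kcal/mol barrier in electronic energy at B3LYP-D3/TZVP in the gas phase (above the reactant as the data set optimised it on its own).

B: And how do the two sides stand to each other?

A: The calculation yields a reaction energy in electronic energy at B3LYP-D3/TZVP in the gas phase (between the molecules of the two sides, each as the data set optimised it on its own) that comes to -18.3 kcal/mol.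

B: What does the way back cost, then?

A: For the back reaction the calculation gives a 76.4 kcal/mol reverse barrier in electronic energy at B3LYP-D3/TZVP in the gas phase (above the product as the data set optimised it on its own).

In short: a barrier of 58.1 kcal/mol in electronic energy at B3LYP-D3/TZVP in the gas phase (above the reactant as the data set optimised it on its own); C8-N3 at 1.89 Å and C8-C1 at 2.09 Å at the transition state.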